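The step as drawn is `C[C@H]1CCC(=O)N1CC(NC[C@@H]([N:2]1CCCCC1)C)=O.[CH3:5][Br:6]>>C1CC[N+:2](CC1)([CH3:5])[C@@H](C)CNC(CN1[C@H](CCC1=O)C)=O.[Br-:6]`.

What surrounds the reacting atoms? The substrate holds a saturated six-membered ring with a single nitrogen. That nitrogen is N2. It carries three carbon neighbours and no hydrogen: two methylene carbons of the ring and a methine carbon bearing a methyl group. An amide nitrogen sits two carbons away from N2. In the bromomethane, C5 carries three hydrogens and Br6 and has no carbon neighbour.

Which bonds change? N2-C5 forms and C5-Br6 breaks. In the product, N2 bears four carbons and a formal positive charge, and Br6 stands alone as bromide with a formal negative charge. As drawn, the step is a halide displacement at carbon by a tertiary amine.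

How long are the two bonds at the saddle point, and what are they measured against? For comparison, the computation shows C5-Br6 of length 1.94 Å at the reactant end of the path, and N2-C5 measuring 1.49 Å at the path's product end. The saddle point itself has N2-C5 of length 1.97 Å and C5-Br6 at 2.48 Å at the transition state.

How far has each bond changed in that picture? Here GFN2-xTB supplied charges and Wiberg bond orders. The computed structure has N2-C5 with a bond order of 0.39 at the saddle point and C5-Br6 with a bond order of 0.55.

Which of the two partners gives up electrons to the other? The substrate has given up charge at the saddle point, and the bromomethane has taken up charge at the saddle point.

How high, then, is the climb to this structure? The energies and structures were computed with the neural network potential OrbMol v2. Numbers mean gas-phase free energy (Grimme's treatment of low modes, at 298 K and 1 atm), measured from the two partners' complex, except where stated. For the step as drawn, the calculation arrives at a 30.3 kcal/mol barrier. One starting conformer lies behind the barrier. The potential was built to copy ωB97M-V/def2-TZVPD.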